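How far does the barrier of this step depend on the way it is calculated, and what should I allow for on the next step of its kind?

Start with the drawing: `c1ccc(S[C:1]([O:5][CH2:6][CH:9]=[CH2:2])=[S:4])nc1>>c1ccc(S[C:1](=[O:5])[S:4][CH2:2][CH:9]=[CH2:6])nc1`. C1 carries three heteroatoms: the double-bonded sulfur S4, the oxygen O5 and a further sulfur, which joins it to a pyridine ring at the carbon next to the ring nitrogen. O5 bears a three-carbon chain: C6 is a methylene group, C9 bears one hydrogen, and C2 is the terminal methylene, double-bonded to C9.

As drawn, from left to right, this step is a concerted [3,3] rearrangement of an O-allylic thiono compound to the S-allylic thiolo compound.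

The O5-C6 bond breaks and the new bond S4-C2 forms. At the saddle point the reacting atoms form a ring of six atoms, a chair. In the product, C1-O5 rises to a double bond, S4-C1 drops to a single bond, C6-C9 rises to a double bond and C9-C2 drops to a single bond, leaving C6 as the terminal methylene.

Gas phase, electronic energies, barriers from the reactant at its lowest located minimum; the geometries come from B3LYP-D3(BJ)/def2-SVP.

This step's barrier is 28.4 kcal/mol at M06-2X/def2-TZVP and 27.6 kcal/mol at ωB97M-V/def2-TZVP: it moves by -0.8 kcal/mol.

Its class, 201 steps computed alike, has a median of -1.1 kcal/mol for that change, with eight of ten from -1.5 kcal/mol to -0.6 kcal/mol: this step lies inside that span.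

For a next step computed alike expect the barrier at ωB97M-V/def2-TZVP within 0.5 kcal/mol of its barrier at M06-2X/def2-TZVP plus the class's median: of the steps counted, eight of ten or more bear that out.

If nothing is added, this step's barrier at M06-2X/def2-TZVP is 0.8 kcal/mol off the one at ωB97M-V/def2-TZVP; the sum with the median, 27.3 kcal/mol, is 0.3 kcal/mol off, within the allowance.

This step is not among the 201 steps counted.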